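Two bonds have to be made in `N#C[C:1]#[N+:7][O-:3].O=C1C=CC(=O)[CH:4]=[C:5]1Cl>>N#C[C:1]1=[N:7][O:3][C@@:5]2(Cl)C(=O)C=CC(=O)[C@@H:4]12`: C1-C4 and O3-C5. No atom leaves either partner, so the product holds every atom of both. The first partner, `N#C[C:1]#[N+:7][O-:3]`, is a nitrile oxide. C1 carries the cyano group and is triple-bonded to N7, N7 carries O3, and the drawing puts a plus charge on N7 and a minus charge on O3. C1 and O3 are the two ends of that chain, and those are the ends that pick up new bonds.

The second partner, `O=C1C=CC(=O)[C:5](Cl)=[CH:4]1`, is a chloroquinone: a six-membered carbon ring with two carbonyl groups and two carbon-carbon double bonds. The double bond that reacts is C4-C5, where C5 bears the chlorine and C4 bears a hydrogen, and each of them is joined to a carbonyl carbon. The other ring double bond carries hydrogens on both carbons and is drawn unchanged in the product.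

Now read the product as drawn: C1 is joined to C4, the hydrogen-bearing carbon, and O3 to C5, the chlorine-bearing carbon. C1-N7 drops to a double bond and C4-C5 drops to a single bond. C4 and C5 each hold four single bonds in the product, with the chlorine still on C5 and the hydrogen still on C4. N7-O3 is drawn single on both sides, and the plus and minus charges of the starting drawing are gone. At the saddle point the reacting atoms C1, N7, O3, C5 and C4 form a ring of five atoms. In the product these atoms make up a new ring that shares C4-C5 with the six-membered carbon ring.

How high is the pass that leads there? No structure was relaxed in a solvent: each number there rests on single points at the gas-phase geometries and is set against the gas phase; energies are electronic, at B3LYP-D3(BJ)/def2-SVP, the barrier counted from the complex of the two partners; 0.5 kcal/mol or less counts as about the same. For this step the calculation gives a barrier of 15.0 kcal/mol in the gas phase. The cyano group stays on C1 from start to finish of the step. For acetonitrile, the conductor-like model raises the barrier by 0.1 kcal/mol; SMD raises it by 0.4 kcal/mol: both count as about the same as in the gas phase. The two carbonyl groups stay in the ring as well. For toluene, the conductor-like model raises the barrier by 0.1 kcal/mol; SMD raises it by 0.8 kcal/mol: the first counts as about the same as in the gas phase. In the conductor-like model the barrier comes out about the same in acetonitrile and in toluene: 0.0 kcal/mol apart. Charges are IAO charges. The labelled atoms are C1, the carbon bearing the cyano group, N7 and O3 of the nitrile oxide, and C4 and C5 of the reacting ring double bond; C1-C4 and O3-C5 form at them, C1-N7 drops to a double bond and C4-C5 drops to a single bond. At the transition state the labelled atoms bear 0.16 e less charge, signs aside, than at the reactant end of the path. Take 100 steps computed alike whose labelled atoms bear over 0.10 e less charge, signs aside, at the transition state: acetonitrile in the conductor-like model lowers the barrier in 30 of them, leaves it about the same in 35 and raises it in 35; this step is among the 35 with about the same barrier; in SMD acetonitrile leaves this step's barrier about the same.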